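Which bonds change in `CC(=O)[N-:2][N+:3](C)=[CH2:9].Brc1ccc([C:8]#[CH:6])cc1>>CC(=O)[N:2]1[N:3](C)[CH2:9][C:8](c2ccc(Br)cc2)=[CH:6]1`, and where does the computed barrier of this step stand within its class? The step drawn here, read from left to right, is a 1,3-dipolar cycloaddition of an azomethine imine to an alkyne.

Two bonds have to be made, C9-C8 and N2-C6, and none is drawn as broken outright. Between the two sides, C9-N3 drops to a single bond, and C8-C6, a triple bond in `[CH:6]#[C:8]c1ccc(Br)cc1`, drops to a double bond. In `[CH2:9]=[N+:3](C)[N-:2]C(C)=O` a chain of three atoms runs N2, N3, C9. N2 carries the formal negative charge and an acetyl group. N3 carries the formal positive charge and a methyl group, and its double bond goes to C9, a methylene carbon with two hydrogens. The alkyne is terminal: C6 bears a hydrogen, and C8 bears a phenyl ring with a bromine atom para to the alkyne. The new bonds join the methylene carbon C9 to the aryl-bearing carbon C8, and N2 to the hydrogen-bearing carbon C6. The ring of `CC(=O)[N:2]1[CH:6]=[C:8](c2ccc(Br)cc2)[CH2:9][N:3]1C` holds five atoms, N2, N3, C9, C8 and C6, and neither nitrogen in it carries a formal charge.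

A solvent model enters by single points alone, on the geometries optimised in the gas phase; every barrier is taken from the separated molecules; one level serves throughout, B3LYP-D3(BJ)/def2-SVP, and the energies are electronic. This step's barrier stands at 8.0 kcal/mol in the gas phase and at 10.4 kcal/mol in a conductor-like polarizable continuum model of acetonitrile, and the shift is +2.4 kcal/mol. Taking the 187 counted steps of the class together, the shift of the barrier has +3.1 kcal/mol as its median and +1.7 kcal/mol to +5.7 kcal/mol as the span of eight in ten; this step, itself counted, lies within that span. Where a further step of this class comes in, add 3.1 kcal/mol to its barrier in the gas phase to estimate the one in the conductor-like model of acetonitrile; the margin that goes with the estimate is 2.6 kcal/mol, the span's greatest distance from the median; the margin tells how well the one medium's barrier can stand in for the other's, nothing on the continuum model's accuracy; at 2.6 kcal/mol the margin is over half of the median's 3.1 kcal/mol: the rule says which way the barrier shifts rather than how far. On the present step 8.0 kcal/mol plus 3.1 kcal/mol comes out at 11.1 kcal/mol; the calculation in the conductor-like model of acetonitrile gives 10.4 kcal/mol, and that leaves 0.7 kcal/mol, inside the margin; without the 3.1 kcal/mol of the rule the gap is 2.4 kcal/mol.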